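`CC(=O)c1ccc([C@H:9]2[CH:1]=[CH:7][CH2:6][O:2][S@:8]2=O)cc1>>CC(=O)c1ccc(/[CH:9]=[CH:1]/[CH:7]=[CH2:6])cc1.O=[S:8]=[O:2]`

`O=[S@:8]1[O:2][CH2:6][CH:7]=[CH:1][C@H:9]1c1ccccc1Cl>>O=[S:8]=[O:2].Clc1ccccc1/[CH:9]=[CH:1]/[CH:7]=[CH2:6]`

The two reactions shown share their class: either one, taken from left to right as drawn, is a retro-hetero-Diels-Alder loss of sulfur dioxide from a sultine to a diene.

The single change between the two structures is the aryl group on C9: the 4-acetylphenyl member carries a 4-acetylphenyl group there, and the 2-chlorophenyl member a 2-chlorophenyl group. On the left-hand side of each reaction stands one molecule, a six-membered ring built from C9, C1, C7, C6, O2 and S8, with a double bond between C1 and C7 and an exocyclic oxygen on S8. On the right-hand side stand two molecules, an open-chain aryl diene and sulfur dioxide.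

The bond changes are the same in both members. C9-S8 breaks and C6-O2 breaks, and the ring is gone. C9-C1 rises to a double bond, drawn with E geometry, and C7-C6 rises to a double bond, which makes C6 a methylene end. C1-C7 drops to a single bond. O2-S8 rises to a double bond, and S8 now bears its two oxygens as sulfur dioxide.

The varied aryl ring is bonded directly to C9 on both sides: on the left-hand side, to the ring carbon that holds the bond to S8; on the right-hand side, to the diene terminus opposite C6. The acetyl group lies further off, para to that attachment point on the aryl ring. The chlorine lies next to it, on the ortho carbon.

Right-hand side less left-hand side, taken between the separate, relaxed molecules of the two sides: that is either member's reaction energy; what is compared throughout is the electronic reaction energy at B3LYP-D3(BJ)/def2-SVP; two reaction energies within 1.0 kcal/mol of each other are too close to call; otherwise the more negative one is named as the lower; the four numbers rest on the structures optimised in the gas phase.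

The 4-acetylphenyl member has a reaction energy of 11.4 kcal/mol in the gas phase, the 2-chlorophenyl member one of 12.7 kcal/mol; the 4-acetylphenyl member's reaction energy is the lower of the two, by 1.3 kcal/mol.

In a conductor-like polarizable continuum model of toluene, 11.0 kcal/mol is computed as the reaction energy of the 4-acetylphenyl member, 12.3 kcal/mol as that of the 2-chlorophenyl member: the 4-acetylphenyl member is lower in reaction energy by 1.3 kcal/mol.

On paper, the 2-chlorophenyl member's reaction forwards and the 4-acetylphenyl member's backwards add up to an exchange, whose energy is the 2-chlorophenyl member's reaction energy less the 4-acetylphenyl member's.

The 4-acetylphenyl member's reaction energy shifts by -0.4 kcal/mol between the gas phase and the conductor-like model of toluene; the 2-chlorophenyl member's shifts by -0.4 kcal/mol: the difference stays at +1.3 kcal/mol, the same to the tenth.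

For 306 counted pairs from 266 reactions of the class, by size, reaction energies shift by 0.4 kcal/mol in the median and differences change by 0.2 kcal/mol; eight in ten differences change by no more than 0.4 kcal/mol; ranking is possible in the gas phase for 159 pairs: in the conductor-like model of toluene the ranking comes out the same in 148, opposite in none, too close to call in 11; this pair was itself counted for the class.

Looking ahead to the next pair of this class, the difference in the gas phase serves as the estimate in the conductor-like model of toluene, to within 0.4 kcal/mol eight times out of ten; in 148 of the 159 ranked pairs the lower member stays the same; one reaction energy alone shifts by 0.4 kcal/mol in the median, at least double the 0.2 kcal/mol of a difference; the accuracy of the continuum model is not what these counts test.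

The rule holds exactly here: the difference is the same to the tenth at both settings; the ranking is the same both times: the 4-acetylphenyl member lies lower in the gas phase and in the conductor-like model of toluene.

How often such an estimate holds was counted on some computed cases of the class; for further cases it may hold less often.

The def2-SVP basis is too small for the bonds of oxidised sulfur. The gas-phase reaction energies are better taken from ωB97M-V/def2-TZVP, which on the same geometries gives +6.2 kcal/mol for the 4-acetylphenyl member and +7.2 kcal/mol for the 2-chlorophenyl member.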